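`C(C[C@@H]1COCCO1)C[C:6](C[C@@H]1COCCO1)=[O:4].[IrH+:7]<-1<-2<-3<-4<-5([N:1](CC[NH2:3]1)S(=O)(C)=O)<-[cH]1[cH]2[cH]3[cH]5[cH-]41`

You asked what this ketone does at the iridium complex. Its carbonyl carbon C6 is bound to O4 and to two chains, a single methylene on one side and three methylenes on the other, each chain ending in a six-membered ring with two oxygens. Those rings keep their drawn stereocentres from start to end, and the ketone is written as a separate molecule, with no bond to the metal. Here is the step: `C(C[C@@H]1COCCO1)C[C:6](C[C@@H]1COCCO1)=[O:4].[IrH+:7]<-1<-2<-3<-4<-5([N:1](CC[NH2:3]1)S(=O)(C)=O)<-[cH]1[cH]2[cH]3[cH]5[cH-]41>>C(C[C@@H]1COCCO1)C[C@@H:6](C[C@@H]1COCCO1)[OH:4].[Ir+:7]<-1<-2<-3<-45([N:1](CC[NH:3]5)S(=O)(=O)C)<-[cH]5[cH]4[cH-]3[cH]1[cH]52`.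

What happens here is a transfer of two hydrogens, one from iridium and one from nitrogen, to a carbonyl group. The ligands on Ir7 at the start include cyclopentadienyl and a mesylated ethylenediamine. Both energies and geometries were taken from OrbMol v2, which is a neural network potential. The diamine closes a five-membered ring with Ir7 through N1 and N3, and a methanesulfonyl group sits on N1. Ir7 also holds H7, and N3 holds H3. As the drawing has it, C6-H7 and O4-H3 form while Ir7-H7 and N3-H3 break. At the end C6 carries a hydroxyl group and a new stereocentre, while the metal keeps its ring and its diamine. The whole is neutral, as the charges drawn on the metal and on its ring cancel.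

Now the questions the drawing leaves open. Do the partners stay together through the step? The two molecules make up a single complex at the start and at the end. Do H7 and H3 travel in turn or in one motion? The hydride still bridges metal and carbon at the transition state, nearer to carbon, while the proton is on the move.

Follow H7 first. Ir7-H7 passes from 1.59 Å at the outset to 1.87 Å at the top, and C6-H7 moves from 1.23 Å at the top to 1.10 Å at the finish. Now take H3. N3-H3 is 1.02 Å at the outset and 1.20 Å at the top, and at the finish O4-H3 measures 0.98 Å. The saddle-point length of O4-H3 is left out, as the method fixes it less well. At the top the angle N3-H3-O4 comes to 166°.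

What happens to the carbonyl group and to the nitrogens on the metal? At the outset O4-C6 is 1.22 Å, at the top 1.33 Å, at the finish 1.43 Å. At the top Ir7-N3 measures 2.08 Å; it is 2.13 Å at the outset and 1.97 Å at the finish. At the top Ir7-N1 comes to 2.07 Å; it is 2.09 Å at the outset and 1.99 Å at the finish.

What does the step cost in energy? OrbMol v2 was fitted to ωB97M-V/def2-TZVPD; a small network taught at that level on similar steps corrected the electronic energies. Electronic energies hold no zero-point energy, while a hydrogen moves in this step. The measure is gas-phase electronic energy, from the starting form. This step carries a 26.8 kcal/mol barrier. A single arrangement and conformer of the partners was followed, and a lower one may exist. The step ends 12.7 kcal/mol above its start, which leaves 14.1 kcal/mol for the reverse step.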